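The starting material `CCO[C@H:2]([CH:3]=[CH2:4])[O:6][C:8](N(C)C)=[CH2:5]` carries several heteroatom groups around the atoms that react. C2 holds an ethoxy group, the vinyl unit made of C3 and C4, and the oxygen O6. O6 in turn is bonded to C8, and C8 bears a dimethylamino group and the terminal methylene carbon C5. In the product `CCO/[CH:2]=[CH:3]\[CH2:4][CH2:5][C:8](N(C)C)=[O:6]` the ethoxy group stands on an alkene carbon and the dimethylamino group belongs to an amide.

Reading the two structures side by side gives the bond changes. The bond C5-C4 forms and the bond O6-C2 breaks. C8-O6 rises to a double bond, as does C2-C3, while C5-C8 drops to a single bond and so does C3-C4. At the saddle point the reacting atoms form a ring of six atoms, in a chair shape.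

How high is the barrier of this step, and how far does the number depend on the level at which it is evaluated? The saddle point and the minima on both sides were optimised once, and all further values are single points on those structures. For what comes next, the level is B3LYP-D3(BJ)/def2-SVP in the gas phase and the energies are given in electronic energy, unless something else is named; a barrier is counted from the reactant at its lowest located minimum. The step has an 18.6 kcal/mol barrier in electronic energy above the reactant at its lowest located minimum at B3LYP-D3(BJ)/def2-SVP in the gas phase. The accompanying energy change is a reaction energy of -32.8 kcal/mol in electronic energy between the separate, relaxed molecules of the two sides at B3LYP-D3(BJ)/def2-SVP in the gas phase.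

What do the single points give, taken in the order of their names? Here the calculation yields an 18.4 kcal/mol barrier in electronic energy above the reactant at its lowest located minimum at B3LYP-D3(BJ)/def2-TZVP//B3LYP-D3(BJ)/def2-SVP in the gas phase, and in electronic energy in the gas phase, the change from B3LYP-D3(BJ)/def2-SVP to B3LYP-D3(BJ)/def2-TZVP//B3LYP-D3(BJ)/def2-SVP moves the barrier, counted from the reactant at its lowest located minimum, by 0.2 kcal/mol, which counts as about the same. The product side is reached with a reaction energy of -31.3 kcal/mol in electronic energy between the separate, relaxed molecules of the two sides at B3LYP-D3(BJ)/def2-TZVP//B3LYP-D3(BJ)/def2-SVP in the gas phase.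

Next in the series stands a 21.7 kcal/mol barrier in electronic energy above the reactant at its lowest located minimum at PBE0-D3(BJ)/def2-TZVP//B3LYP-D3(BJ)/def2-SVP in the gas phase. Against the reference, in electronic energy in the gas phase, the change from B3LYP-D3(BJ)/def2-SVP to PBE0-D3(BJ)/def2-TZVP//B3LYP-D3(BJ)/def2-SVP raises the barrier, counted from the reactant at its lowest located minimum, by 3.1 kcal/mol. Alongside it comes a reaction energy of -32.2 kcal/mol in electronic energy between the separate, relaxed molecules of the two sides at PBE0-D3(BJ)/def2-TZVP//B3LYP-D3(BJ)/def2-SVP in the gas phase.

Two entries follow that share one name and differ in basis set. With the first of them, in electronic energy in the gas phase, the change from B3LYP-D3(BJ)/def2-SVP to ωB97X-D/def2-SVP//B3LYP-D3(BJ)/def2-SVP raises the barrier, counted from the reactant at its lowest located minimum, by 6.6 kcal/mol. With the second, in electronic energy in the gas phase, the change from B3LYP-D3(BJ)/def2-SVP to ωB97X-D/def2-TZVP//B3LYP-D3(BJ)/def2-SVP raises the barrier, counted from the reactant at its lowest located minimum, by 6.4 kcal/mol. Their energy changes are a reaction energy of -34.3 kcal/mol in electronic energy between the separate, relaxed molecules of the two sides at ωB97X-D/def2-SVP//B3LYP-D3(BJ)/def2-SVP in the gas phase and a reaction energy of -32.9 kcal/mol in electronic energy between the separate, relaxed molecules of the two sides at ωB97X-D/def2-TZVP//B3LYP-D3(BJ)/def2-SVP in the gas phase.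

The remaining entry of the series assigns the step a 25.6 kcal/mol barrier in electronic energy above the reactant at its lowest located minimum at ωB97M-V/def2-TZVP//B3LYP-D3(BJ)/def2-SVP in the gas phase, paired with a reaction energy of -30.3 kcal/mol in electronic energy between the separate, relaxed molecules of the two sides at ωB97M-V/def2-TZVP//B3LYP-D3(BJ)/def2-SVP in the gas phase. What is shown is a set of values for this one saddle point; which of them is to be trusted is left open. For this final entry, in electronic energy in the gas phase, the change from B3LYP-D3(BJ)/def2-SVP to ωB97M-V/def2-TZVP//B3LYP-D3(BJ)/def2-SVP raises the barrier, counted from the reactant at its lowest located minimum, by 7.0 kcal/mol.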